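`C[C@@H:8]1[CH:1]=[C:2](Cl)[CH2:7][C:3](=O)[O:6]1`

C8 carries a methyl group and is bonded to the ring oxygen O6. C2 carries the chlorine and is double-bonded to C1, and C1 is the neighbour of C8. C7 is a plain methylene between C2 and the carbonyl carbon C3. C3 holds the carbonyl oxygen and O6, so that side of the molecule is an ester group. The ring in the reactant has six atoms, and the ester group is part of it. Going round from the oxygen: O6, C8, C1, C2, C7, C3.

The reaction as drawn, with labels: `C[C@@H:8]1[CH:1]=[C:2](Cl)[CH2:7][C:3](=O)[O:6]1>>C/[CH:8]=[CH:1]/[C:2](Cl)=[CH2:7].O=[C:3]=[O:6]`.

Reading across the arrow, C7-C3 breaks and C8-O6 breaks, so the ring opens in two places and the fragment with C3 and O6 leaves as carbon dioxide. C7-C2 rises to a double bond, and so does C1-C8. O6-C3 also rises to a double bond, and C2-C1 drops to a single bond. The four carbons C8, C1, C2 and C7 stay joined as the diene, with the chlorine still on C2 and the methyl group still on C8.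

The step drawn here, read from left to right, is a retro-hetero-Diels-Alder loss of carbon dioxide from a 3,6-dihydro-2-pyranone to a diene.

Now to what the forecaster expected from these structures alone. The forecaster pictured the electrons of the C1-C2 double bond shifting outward as the two single bonds stretched. It reasoned that the electrons would move around the ring in one cyclic shift. It expected a single concerted transition state and a path in one stage, with no intermediate.

The two breaking bonds should differ, though. The forecaster reasoned that stretching C8-O6 would build positive character on C8. It argued that the methyl group and the neighbouring double bond would both stabilise that character. The oxygen should be content to pull electron density toward the departing fragment. The forecaster expected the chlorine on C2 to give some support to the emerging C2-C7 double bond. Even so, C7-C3 was thought to lack a comparable handle. The forecaster concluded that C8-O6 would run ahead of C7-C3 on a concerted but asynchronous path.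

For the height, the forecaster reasoned that both bonds would have to stretch a good deal before the diene conjugation and the second carbonyl bond paid back. It guessed a figure for the barrier from that cost. The forecaster also assumed that the step would be close to thermoneutral, because the bonds lost and the bonds gained should balance. It inferred that the transition state would sit roughly midway between the two ends.

Now the calculation. For everything that comes next, energies are given in electronic energy at B3LYP-D3(BJ)/def2-SVP in the gas phase, unless something else is named, and a barrier is counted from the minimum at the reactant end of the path. Charges are IAO charges and bond orders are Wiberg bond orders in the IAO basis.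

Keep an eye on the two breaking bonds, C7-C3 and C8-O6, and on the energy beside them. 3% into the stretch of the path in which the bonds change, the electronic energy at B3LYP-D3(BJ)/def2-SVP in the gas phase stands at 13.7 kcal/mol above the minimum at the reactant end of the path; C7-C3 is 1.53 Å long (bond order 0.93), C8-O6 is 1.61 Å long (0.82).

What do C7-C3 and C8-O6 look like near the top of the profile? 49% into that stretch the energy stands at 34.5 kcal/mol; C7-C3 is 1.70 Å long (bond order 0.70), C8-O6 is 2.18 Å long (0.30).

Where does the transition state lie? The transition state comes at 53% of the stretch of the path in which the bonds change. The blind forecast that the transition state would be central holds: judged by how far the bond changes have come, the transition state is central.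

How high is that saddle point? The calculation gives a barrier in electronic energy above the minimum at the reactant end of the path at B3LYP-D3(BJ)/def2-SVP in the gas phase that comes to 34.6 kcal/mol. Beside it stands a barrier in electronic energy above the minimum at the reactant end of the path at ωB97M-V/def2-TZVP//B3LYP-D3(BJ)/def2-SVP in the gas phase that comes to 40.4 kcal/mol. On the height, the blind forecast of 40.0 kcal/mol for the barrier in electronic energy above the minimum at the reactant end of the path at B3LYP-D3(BJ)/def2-SVP in the gas phase lies 5.4 kcal/mol over the calculated value.

Do C7-C3 and C8-O6 change together or one after the other? C8-O6 reaches half of its change at 38% of the stretch of the path in which the bonds change, and C7-C3 reaches half of its change at 63% of that stretch. C8-O6 is further along than C7-C3 at the transition state. Concerning the sequence, the blind forecast that C8-O6 would change before C7-C3 along the path holds: along the path C7-C3 lags behind C8-O6. The forecast that the path would run in one stage holds: along the path the bonds change in one stage.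

One last look at the two bonds, close to the far edge of the stretch. 98% into the stretch of the path in which the bonds change, the electronic energy at B3LYP-D3(BJ)/def2-SVP in the gas phase stands at 16.8 kcal/mol above the minimum at the reactant end of the path; C7-C3 is 2.37 Å long (bond order 0.09), C8-O6 is 2.49 Å long (0.02). At 98% of that stretch the path is not yet at its end: the energy there lies 16.5 kcal/mol above the minimum at the product end of the path. The step carries a 0.3 kcal/mol reaction energy in electronic energy between the minima at the two ends of the path at B3LYP-D3(BJ)/def2-SVP in the gas phase.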